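To the forecaster, this drawing was first of all a small radical and a ring. We put it on the board: `O=c1n(Cc2cccc(Cl)c2)c(nc2cc[c:5]([cH:7][c:2]21)NC(=O)c1c(cccc1)Cl)CCC.[CH3:9]>>C(c1cc(Cl)ccc1)N1C([C:2]2C(=CC=[C:5](NC(c3c(cccc3)Cl)=O)[C@H:7]2[CH3:9])N=C1CCC)=O`.

The step is an attack of a small carbon radical on a ring carbon of a six-membered aromatic ring.

Let us read the drawing slowly. C7 carries one hydrogen and sits between C5, which bears the amide nitrogen, and C2, a ring-fusion carbon joined to the carbonyl carbon. The one new bond is C7-C9, and the product is drawn with an unpaired electron at C2.

The forecaster reasoned that the unpaired electron would spread over C2, C5 and the para ring carbon. It reasoned that the carbonyl group and the amide nitrogen would spread it further. The forecaster expected an adduct better stabilized than the simple adduct of benzene, and a barrier somewhat below that of plain benzene. The forecaster judged that polar effects should be small for a methyl radical nearly neutral in polarity. It judged that the groups flanking C7 should cost little for a radical coming in perpendicular to the ring plane. The forecaster argued that the carbocyclic ring would have to give up part of its aromatic character, so the electronic barrier should remain positive.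

The forecaster reasoned that an exothermic addition should have an early transition state. It expected C7-C9 to remain long there, with C7 only slightly pyramidalized and the methyl group just beginning to bend. The forecaster reasoned that the stabilized adduct should make that transition state marginally earlier.

Now we leave the drawing and turn to the calculation. Before any energy goes on the board, we note that values are gas-phase electronic energy, measured from the separated molecules.

Both energies and geometries are those of a neural network potential, OrbMol v2.

How high is the climb? The calculation gives a barrier of 4.4 kcal/mol. The path started from one initial conformer.

The blind guess of 6.0 kcal/mol for the barrier lies 1.6 kcal/mol over the calculated value.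

Beside that barrier we write a -25.7 kcal/mol reaction energy between the separate, relaxed molecules of the two sides.

What about the geometry? We take the ring bonds around the attacked carbon, one picture at a time. The reactant has C7-C2 at 1.39 Å at the path's start and C5-C7 at 1.38 Å in the path's first minimum. The saddle point has a C7-C2 length of 1.41 Å in the transition state and C5-C7 at 1.40 Å at the saddle. The product has a C7-C2 separation of 1.50 Å at the path's end and C5-C7 at 1.50 Å at the path's end.

Now the new bond itself. The optimised product has a C7-C9 distance of 1.54 Å at the product end. The saddle point shows C7-C9 of length 2.26 Å at the saddle.

The forecast of 2.27 Å for C7-C9 is 0.01 Å longer than the calculated value. The potential was trained to match ωB97M-V with def2-TZVPD. A fit to DFT on steps of this kind raised the energy of the separated reactants by four tenths of a kcal/mol.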